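Two bonds need attention in `COC(=O)CC1(CC(=O)OC)C[C:4](=[O+:2][O-:1])C1>>COC(=O)CC1(CC(=O)OC)C[C:4]2(C1)[O:2][O:1]2`: C4-O1 and C4-O2. The step drawn here, read from left to right, is a closure of a carbonyl oxide to a dioxirane. The molecule on the left is a cyclobutane in which one ring carbon, C4, carries the carbonyl oxide unit. The ring carbon across from C4 carries two identical arms, each a methylene group bonded to the carbonyl carbon of a methyl ester. Within the carbonyl oxide unit, O2 stands between C4 and the terminal oxygen O1. C4 and O2 share a double bond, O2 bears a formal positive charge and O1 bears a formal negative charge. C4 carries no hydrogen, and neither oxygen does. The molecule on the right contains the same atoms in a different connectivity, and it is an isomer of the molecule on the left, with one molecule on each side of the arrow. C4-O1 forms as the one new bond, joining the terminal oxygen to the carbon that already bears O2. C4-O2 drops to a single bond. No bond breaks in the drawing. C4, O1 and O2 now make up a three-membered ring, and C4 is a spiro centre shared by that ring and the four-membered carbocycle. C4 has three bonded neighbours on the left and four on the right. Both oxygens are neutral on the right, each with two single bonds, and the drawing there carries no formal charge. The two arms are identical, so C4 is no stereocentre in the spiro product. Energies, geometries and harmonic frequencies alike come from B3LYP-D3(BJ)/def2-SVP, gas phase; the class is one in which one molecule becomes another; both reaction energies are differences between the reactant and the product, each at its lowest located minimum, product side less reactant side; 298.15 K, every species an ideal gas at 1 atm; the entropy term means minus the temperature times the entropy of the product side less that of the reactant side, so lost entropy shows as a plus. The electronic reaction energy of this step, -21.2 kcal/mol, becomes -19.7 kcal/mol in free energy: the correction amounts to +1.5 kcal/mol. The entropy term alone comes to +1.0 kcal/mol: as many molecules leave as entered, and what changes is mostly vibration; the remaining +0.5 kcal/mol of the correction comes from zero-point energy and thermal enthalpy. Over 17,607 computed steps of every class in which one molecule becomes another (up to 26 non-hydrogen atoms), the corrections have their median at +0.1 kcal/mol; -1.6 kcal/mol to +3.1 kcal/mol holds four in five; where no class is known, the rule by the count of molecules adds nothing to the electronic reaction energy; keep a margin of 3.0 kcal/mol. Taken by itself, this class has 32 counted steps with a median correction of +1.1 kcal/mol, and +0.3 kcal/mol to +1.6 kcal/mol holds four in five; the step told here stands inside that range. To estimate the reaction energy in free energy of a further step of this class, add 1.1 kcal/mol to its electronic reaction energy and allow a margin of 0.8 kcal/mol, and at least four in five of the counted corrections lie that near the median; what the margin covers is the correction's spread, not the error of a reaction energy; 0.8 kcal/mol on a median correction of 1.1 kcal/mol: more than half: what the class adds for a further step is the direction of the correction more than a number. This step by the count of molecules: -21.2 kcal/mol unchanged, against -19.7 kcal/mol from the calculation, a gap of 1.5 kcal/mol, inside the count's margin of 3.0 kcal/mol. With the class known, -21.2 kcal/mol plus 1.1 kcal/mol comes to -20.1 kcal/mol, which leaves 0.4 kcal/mol to the computed -19.7 kcal/mol, inside the class's margin of 0.8 kcal/mol; here the class's rule comes nearer.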